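The forecaster judged the alkyne in `Fc1ccc([N:9]=[N+:5]=[N-:7])cc1.Cl[C:6]#[CH:2]>>Fc1ccc(-[n:9]2[n:5][n:7][cH:2][c:6]2Cl)cc1` to be only weakly activated.

As drawn, from left to right, this step is a 1,3-dipolar cycloaddition of an azide to an alkyne.

Partner A is `[N-:7]=[N+:5]=[N:9]c1ccc(F)cc1`, which bears N5, N7 and N9, and partner B is `[CH:2]#[C:6]Cl`, which bears C2 and C6. Partner A is a chain of three nitrogens, with N5 in the middle and the fluorinated aryl ring on N9. Partner B has the triple bond C6-C2, with chlorine on C6 and hydrogen on C2. N9-C6 and N7-C2 form in the same step, and a ring of five atoms closes: N9, N5, N7, C2 and C6.

What barrier should such a pair face? The forecaster reasoned that the aryl group on N9 would help the addition only a little. Chlorine should polarise the triple bond and make C2 the more electrophilic end. That should suit an attack of the terminal nitrogen N7 on C2. The forecaster inferred its figure for the barrier from these small effects.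

What should the two forming bonds look like at the transition state? The forecaster expected the polarity-matched N7-C2 to be the shorter of the two. N9-C6 should be the longer one, where the chlorine-bearing carbon meets the nitrogen that bears the aryl ring.

Where on the path should the transition state lie? The forecaster reasoned that a weakly activated alkyne and a strongly exothermic closure of the ring would place it early.

Now to the calculation, and first to the saddle point itself. The optimised structure has a single imaginary frequency of 442i cm-1. The path runs in one stage. Two motions make up that mode: N9-C6 makes up 39% of the stretching of the two forming bonds in the imaginary mode, and N7-C2 makes up 61% of the stretching of the two forming bonds in the imaginary mode.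

How far apart do the reacting atoms stand at this point? The pair on the aryl side shows an N9-C6 distance of 2.24 Å at the transition state. The forecast of 2.32 Å for N9-C6 was 0.08 Å too long, which counts as a hit. The pair at the other end of the azide shows an N7-C2 distance of 2.15 Å. The forecast of 2.12 Å for N7-C2 was 0.03 Å too short, which counts as a hit. In the finished ring the same two atom pairs stand at an N9-C6 distance of 1.37 Å at the product end of the path and an N7-C2 distance of 1.36 Å.

The next question is the energy of the saddle point. Here the level is ωB97M-V/def2-TZVP//B3LYP-D3(BJ)/def2-SVP in the gas phase, energies are told in electronic energy with zero-point energy and a barrier is measured from the complex of the two partners, save where something else is named. What does it cost to bend each partner into its shape at the saddle point? The electronic distortion energy of partner A at B3LYP-D3(BJ)/def2-SVP in the gas phase, 17.8 kcal/mol, is larger than that of partner B, 9.5 kcal/mol. The attraction between the bent partners then pays part of that bill. The 17.8 kcal/mol of electronic energy to distort partner A, the 9.5 kcal/mol of electronic energy to distort partner B and the electronic interaction energy of -13.2 kcal/mol between them add up to the barrier of 14.1 kcal/mol in electronic energy above the separated molecules at B3LYP-D3(BJ)/def2-SVP in the gas phase.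

How high, then, is the climb that the step has to make? The calculation arrives at a barrier of 24.1 kcal/mol in electronic energy with zero-point energy above the complex of the two partners at ωB97M-V/def2-TZVP//B3LYP-D3(BJ)/def2-SVP in the gas phase. The blind forecast of 21.0 kcal/mol for the barrier in electronic energy with zero-point energy above the complex of the two partners at ωB97M-V/def2-TZVP//B3LYP-D3(BJ)/def2-SVP in the gas phase was 3.1 kcal/mol too low. Past the saddle point the path ends with a reaction energy of -66.2 kcal/mol in electronic energy with zero-point energy between the minima at the two ends of the path at ωB97M-V/def2-TZVP//B3LYP-D3(BJ)/def2-SVP in the gas phase.

One question remains: how far have the bonds changed by the time the saddle point is reached? By bond order is meant the Wiberg bond order in the IAO basis, by charge the IAO charge, at B3LYP-D3(BJ)/def2-SVP. The new bonds stand at N9-C6 with a bond order of 0.24 at the transition state and N7-C2 with a bond order of 0.31. The bonds that the partners brought along stand at N9-N5 with a bond order of 1.43, N5-N7 with a bond order of 2.13 and C6-C2 with a bond order of 2.50. Measured against the finished ring, N9-C6 has covered 20% of the way to its product bond order, and N7-C2 has covered 23% of the way to its product bond order. On average the two forming bonds stand at 21% of their change in bond order. On the position of the saddle point along the path, the blind forecast that the transition state would be early holds: this is an early transition state.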